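`[N-:4]=[N+:6]=[O:7].CCC[C:3]#[C:1]C`

How far apart do two kinds of calculation place the barrier of this step, and what allowance belongs to a next step of its class? A methyl group sits on C1 and a propyl group on C3 of the alkyne in `[N-:4]=[N+:6]=[O:7].CCC[C:3]#[C:1]C>>CCC[c:3]1[n:4][n:6][o:7][c:1]1C`. The step drawn here, read from left to right, is a 1,3-dipolar cycloaddition of nitrous oxide to an alkyne. Nitrous oxide is a chain of three atoms, drawn with double bonds N6-N4 and O7-N6, a negative formal charge on N4 and a positive one on N6. Two bonds form, O7-C1 and N4-C3, joining the ends of that chain to the two alkyne carbons. The product `CCC[c:3]1[n:4][n:6][o:7][c:1]1C` has a new five-membered ring, in which C1 bears the methyl group and O7, and C3 bears the propyl group and N4. The geometries come from B3LYP-D3(BJ)/def2-SVP; the barriers, electronic energies in the gas phase, count from the separated molecules. 32.1 kcal/mol at M06-2X/def2-TZVP, 28.7 kcal/mol at ωB97M-V/def2-TZVP: this step's barrier moves by -3.4 kcal/mol between the two. The median move among 119 steps of its class computed alike is -3.2 kcal/mol; between -3.5 kcal/mol and -3.0 kcal/mol fall eight of ten moves: this step lies inside that span. The barrier at ωB97M-V/def2-TZVP of a next step computed alike is estimated by its barrier at M06-2X/def2-TZVP with the class's median added, give or take 0.3 kcal/mol: in eight of ten cases or more a counted step stayed within the allowance. If nothing is added, this step's barrier at M06-2X/def2-TZVP is 3.4 kcal/mol off the one at ωB97M-V/def2-TZVP; once the median is added the distance is 0.2 kcal/mol (the sum: 28.9 kcal/mol): within the allowance. This step is itself among the 119 steps counted.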